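The reaction as drawn is `CS/[CH:4]=[CH:8]/[CH:2]=[CH2:1].C/[CH:9]=[CH:5]/C=O>>CS[C@@H:4]1[CH:8]=[CH:2][CH2:1][C@@H:5](C=O)[C@@H:9]1C`. A methylthio group sits on C4, at one end of the chain C4, C8, C2, C1, and the other end, C1, is a bare methylene end. On the second molecule a methyl group sits on C9 and a formyl group on C5.

Which bonds must change? C1-C5 forms and C4-C9 forms, and a ring closes. C2-C8 rises to a double bond, while C1-C2, C8-C4 and C5-C9 each drop to a single bond. In the product the methylthio and methyl groups stand on the neighbouring ring atoms C4 and C9, and the formyl group stands on C5, next to C1.

As drawn, from left to right, this step is a Diels-Alder reaction.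

What height of barrier should the structures give? The forecaster reasoned that the sulfur group would raise the highest occupied orbital of the diene. It reasoned that the formyl group would lower the lowest unoccupied orbital of the dienophile, and that the pair would be well matched. The forecaster argued that the methyl group on C9 would slow the addition.

And the energy of the whole step? The forecaster reasoned that turning two pi bonds into two sigma bonds would make the step strongly exothermic. It assumed that the substituents would add no severe penalty to the new ring.

How high is the saddle point? There the reacting atoms form a ring of six atoms, in the exo arrangement, with the formyl group s-cis to the reacting C5-C9 double bond. What follows is electronic energy at ωB97M-V/def2-TZVP on geometries from B3LYP-D3(BJ)/def2-SVP in the gas phase, with each barrier counted from the separated molecules, wherever nothing else is named. The calculation finds an 18.2 kcal/mol barrier at ωB97M-V/def2-TZVP//B3LYP-D3(BJ)/def2-SVP in the gas phase, in electronic energy, above the separated molecules. The blind forecast of 18.0 kcal/mol for the barrier in electronic energy above the separated molecules at ωB97M-V/def2-TZVP//B3LYP-D3(BJ)/def2-SVP in the gas phase turned out 0.2 kcal/mol too low, which counts as a hit.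

What happens to that barrier beyond bare electronic energy? With zero-point energy included, the saddle point stands at a 20.6 kcal/mol barrier at ωB97M-V/def2-TZVP//B3LYP-D3(BJ)/def2-SVP in the gas phase, in electronic energy with zero-point energy, above the separated molecules. In enthalpy, the climb comes out as a 19.4 kcal/mol barrier at ωB97M-V/def2-TZVP//B3LYP-D3(BJ)/def2-SVP in the gas phase, in enthalpy, above the separated molecules. Free energy brings a 35.0 kcal/mol barrier at ωB97M-V/def2-TZVP//B3LYP-D3(BJ)/def2-SVP in the gas phase, in free energy (harmonic, 1 atm), above the separated molecules. With the low modes treated after Grimme, the figure is a 35.0 kcal/mol barrier at ωB97M-V/def2-TZVP//B3LYP-D3(BJ)/def2-SVP in the gas phase, in free energy (low modes after Grimme, 1 atm), above the separated molecules. The molar standard state gives a 33.1 kcal/mol barrier at ωB97M-V/def2-TZVP//B3LYP-D3(BJ)/def2-SVP in the gas phase, in free energy (harmonic, 1 M), above the separated molecules. With the low modes after Grimme, that standard state gives a 33.1 kcal/mol barrier at ωB97M-V/def2-TZVP//B3LYP-D3(BJ)/def2-SVP in the gas phase, in free energy (low modes after Grimme, 1 M), above the separated molecules.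

Where does the step lead? The path ends with a -37.3 kcal/mol reaction energy at ωB97M-V/def2-TZVP//B3LYP-D3(BJ)/def2-SVP in the gas phase, in electronic energy, between the minima at the two ends of the path. The geometry level has a -31.9 kcal/mol reaction energy at B3LYP-D3(BJ)/def2-SVP in the gas phase, in electronic energy, between the minima at the two ends of the path. The step also carries a -40.0 kcal/mol reaction energy at ωB97M-V/def2-TZVP//B3LYP-D3(BJ)/def2-SVP in the gas phase, in electronic energy, between the separate, relaxed molecules of the two sides. The blind forecast of -38.0 kcal/mol for the reaction energy in electronic energy between the separate, relaxed molecules of the two sides at ωB97M-V/def2-TZVP//B3LYP-D3(BJ)/def2-SVP in the gas phase turned out 2.0 kcal/mol too high, which counts as a hit.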